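`C[C@@H:4]1[CH2:3][C:9](c2ccoc2)=[N:6]1`

How does this four-membered ring come apart, which bonds change, and how high is the barrier?

Let us begin with the groups on the ring of the reactant. C4 carries a methyl group and one hydrogen, and it is a stereocentre with its configuration drawn. Its ring neighbours are C3 and N6. C3 is a methylene carbon with two hydrogens, lying between C4 and C9. C9 carries a furan ring, attached through a ring carbon that has no bond to the furan oxygen, and a double bond joins C9 to N6. N6 carries no hydrogen and no substituent: its two neighbours are C9 and C4. Now the whole step as drawn: `C[C@@H:4]1[CH2:3][C:9](c2ccoc2)=[N:6]1>>C/[CH:4]=[N:6]\[C:9](c1ccoc1)=[CH2:3]`. The step drawn here, read from left to right, is a four-electron ring opening of a 1-azetine.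

Take the ring bonds one at a time. C3-C4 is the single bond between the two saturated ring carbons, and it breaks. No pair of atoms that is unbonded on the left is bonded on the right. The other three ring bonds stay in place and change their order. C3-C9 rises to a double bond. N6-C4 rises to a double bond. C9-N6 drops to a single bond. The furan ring and the methyl group are drawn alike on both sides, and every hydrogen stays on its own carbon.

What is new in the product is an open chain of four atoms with two double bonds, in place of the four-membered ring. C3 is now a methylene end, and C4 is no longer a stereocentre. The new N6-C4 double bond is drawn with the methyl group and C9 on the same side.

B3LYP-D3(BJ)/def2-SVP for energies, geometries and harmonic frequencies alike, an ideal gas at 298.15 K and 1 atm; in this class one molecule passes through the saddle point, and barriers count from the reactant at its lowest located minimum. The Gibbs free energy of activation is the electronic barrier plus the changes in zero-point energy and thermal enthalpy, plus the entropy term, which is minus the temperature times the change in entropy. 38.3 kcal/mol in electronic energy, 36.7 kcal/mol in free energy: a correction of -1.6 kcal/mol. 329 reactions of the class are counted: their median correction is -1.6 kcal/mol, and four of five run from -2.4 kcal/mol to -1.1 kcal/mol; here it lies inside that range. Among these reactions a correction of -1.6 kcal/mol brought the electronic barrier to the one in free energy, within a margin of 0.8 kcal/mol, in at least four cases in five. Here: 38.3 kcal/mol less 1.6 kcal/mol leaves 36.7 kcal/mol, against 36.7 kcal/mol computed: 0.0 kcal/mol apart, inside the margin.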